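In `N#Cc1ccc(-c2cc[c:7]3c(c2)[c:2]([C:9](=[O:8])[O-:1])[n:10][o:5]3)cc1` the carboxylate group, C9 with O8 and O1, sits on C2. C2 is also bonded to N10, N10 to O5, and O5 to C7 of the benzene ring. The 4-cyanophenyl group stands on the ring carbon para to C7. In `c1ccc(Oc2cc[c:7]3c(c2)[c:2]([C:9](=[O:8])[O-:1])[n:10][o:5]3)cc1` the phenoxy group stands on that carbon, and every other atom is unchanged.

The reaction as drawn for the 4-cyanophenyl member is `N#Cc1ccc(-c2cc[c:7]3c(c2)[c:2]([C:9](=[O:8])[O-:1])[n:10][o:5]3)cc1>>N#Cc1ccc(-c2cc[c:7]([O-:5])c([C:2]#[N:10])c2)cc1.[C:9](=[O:8])=[O:1]`. Two bonds break, C9-C2 and N10-O5. C9 leaves with O8 and O1 as carbon dioxide, C2 and N10 remain as a cyano group, and O5 stays on C7 as the negatively charged oxygen. The phenoxy member breaks the same two bonds. The ring carbon that bears the varied group loses no bond and is bonded to none of C9, C2, N10 and O5.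

What does the exchange of these two groups do to the height of the barrier? To put energies on the step: what follows is electronic energy at ωB97M-V/def2-TZVP on geometries from B3LYP-D3(BJ)/ma-def2-SVP (with p functions on hydrogen) in a conductor-like polarizable continuum model of acetonitrile, with each barrier counted from the reactant at its lowest located minimum, wherever nothing else is named; the geometries were optimised in that medium too. From the 4-cyanophenyl member to the phenoxy member the barrier in electronic energy above the reactant at its lowest located minimum at ωB97M-V/def2-TZVP//B3LYP-D3(BJ)/ma-def2-SVP (with p functions on hydrogen) in a conductor-like polarizable continuum model of acetonitrile goes up by 1.2 kcal/mol, from 27.7 kcal/mol to 28.9 kcal/mol.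

Now the transition states, read through their bonds. By bond order is meant the Wiberg bond order in the IAO basis, at B3LYP-D3(BJ)/ma-def2-SVP (with p functions on hydrogen). C7 carries O5, and the varied group stands para to C7. The bond to ask about next is N10-O5, and then C9-C2. Which of these two has come further in the 4-cyanophenyl member? At the transition state of the 4-cyanophenyl member, C9-C2 is less advanced than N10-O5. And in the phenoxy member? At the transition state of the phenoxy member, C9-C2 is less advanced than N10-O5.

How do the two members stand side by side at that point, in lengths and in progress? The two members are about the same in the C9-C2 distance, the N10-O5 distance, the mean share of their change in bond order that the two breaking bonds have made and the synchronicity, all at the transition state. And where on the path does the saddle point lie? The transition state is central in both members.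

Beyond the saddle point, carbon dioxide and the cyano compound separate. Where does each member end? The reaction energy in electronic energy between the separate, relaxed molecules of the two sides at ωB97M-V/def2-TZVP//B3LYP-D3(BJ)/ma-def2-SVP (with p functions on hydrogen) in a conductor-like polarizable continuum model of acetonitrile for the phenoxy member, -22.0 kcal/mol, is higher than that for the 4-cyanophenyl member, -23.9 kcal/mol.

One last question goes back to the barrier: what does the method that produced the geometries give for this pair? The barrier in electronic energy above the reactant at its lowest located minimum at B3LYP-D3(BJ)/ma-def2-SVP (with p functions on hydrogen) in a conductor-like polarizable continuum model of acetonitrile for the 4-cyanophenyl member, 19.5 kcal/mol, is lower than that for the phenoxy member, 21.0 kcal/mol.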